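We start with the bonds to be made, and we read them off the labels in `c1ccc([N+:1](=[CH2:8])[O-:4])cc1.COC(=O)OC[C:2]#[CH:9]>>COC(=O)OC[C:2]1=[CH:9][CH2:8][N:1](c2ccccc2)[O:4]1`: C8-C9 forms and O4-C2 forms. On the left of the arrow, C8 is the methylene end of `[CH2:8]=[N+:1]([O-:4])c1ccccc1`, joined to N1, and N1 also carries O4 and the phenyl ring. In `[CH:9]#[C:2]COC(=O)OC` the triple bond runs between C2, which carries the methyl carbonate side chain, and C9, which carries a hydrogen. No bond breaks as drawn. C8-N1 drops to a single bond. C9-C2 is drawn triple on the left and double on the right.

The product `COC(=O)OC[C:2]1=[CH:9][CH2:8][N:1](c2ccccc2)[O:4]1` is a ring of five atoms, running C2, C9, C8, N1, O4, and its C2 is bonded to O4 and carries the side chain.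

Now we turn the triple bond end for end, and the same two molecules give a second drawing: `c1ccc([N+:1](=[CH2:8])[O-:4])cc1.COC(=O)OC[C:2]#[CH:9]>>COC(=O)OC[C:2]1=[CH:9][O:4][N:1](c2ccccc2)[CH2:8]1`. Here C8-C2 forms and O4-C9 forms, and C8-N1 drops to a single bond as well. The product `COC(=O)OC[C:2]1=[CH:9][O:4][N:1](c2ccccc2)[CH2:8]1` is again a ring of five atoms, this time running C2, C9, O4, N1, C8. Both rings hold N1 with its phenyl ring, bonded to O4 and to C8, and both hold a double bond between C2 and C9. We name the two paths by the partner of C2, the carbon with the side chain: the substituted carbon at oxygen path and the substituted carbon at carbon path.

Three things are open on the board. How far have the new bonds come at each transition state? How high is each barrier? Can the two barriers be told apart at all?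

We need a measure for the bonds. The bond orders are of Wiberg's kind, in the IAO basis, at B3LYP-D3(BJ)/def2-SVP.

We take the substituted carbon at oxygen path and look at its transition state, where the reacting atoms form a ring of five. In the calculation, C8-C9 has covered 34% of the way to its product bond order at the transition state of the substituted carbon at oxygen path, and O4-C2 has covered 26% of the way to its product bond order. For the pair, the two forming bonds have made 30% of their change in bond order on average.

Now we go to the substituted carbon at carbon path, with its own ring of five reacting atoms. Here C8-C2 has covered 31% of the way to its product bond order at the transition state of the substituted carbon at carbon path, and O4-C9 has covered 28% of the way to its product bond order. Has either of these two bonds got in front? At the transition state of the substituted carbon at carbon path, C8-C2 and O4-C9 are about equally far along. For this pair, the two forming bonds have made 30% of their change in bond order on average at the transition state of the substituted carbon at carbon path.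

Next come the heights. What follows is electronic energy at ωB97M-V/def2-TZVP on geometries from B3LYP-D3(BJ)/def2-SVP in the gas phase, with each barrier counted from the separated molecules, wherever nothing else is named. Each path has its barrier, and the barrier in electronic energy above the separated molecules at ωB97M-V/def2-TZVP//B3LYP-D3(BJ)/def2-SVP in the gas phase on the substituted carbon at carbon path, 6.5 kcal/mol, and that on the substituted carbon at oxygen path, 6.4 kcal/mol, are about the same.

Does the gap between them separate the paths? The barrier in electronic energy above the separated molecules at ωB97M-V/def2-TZVP//B3LYP-D3(BJ)/def2-SVP in the gas phase of the substituted carbon at oxygen path and that of the substituted carbon at carbon path lie 0.1 kcal/mol apart, which counts as about the same. Set side by side, the substituted carbon at oxygen path and the substituted carbon at carbon path lie too close to name a winner.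

We go on to what sets the two transition states apart, one question at a time. Where do they stand along the path? The transition state is early in both paths. How much of the bond change has been made by then? The mean share of their change in bond order that the two forming bonds have made at the transition state of the substituted carbon at carbon path, 30%, and that at the transition state of the substituted carbon at oxygen path, 30%, are about the same. How evenly do the two new bonds share that change in each structure? The synchronicity at the transition state of the substituted carbon at oxygen path, 0.86, is smaller than that at the transition state of the substituted carbon at carbon path, 0.95.

Then the two rings we drew at the start go on the board. For these products, the reaction energy in electronic energy between the separate, relaxed molecules of the two sides at ωB97M-V/def2-TZVP//B3LYP-D3(BJ)/def2-SVP in the gas phase on the substituted carbon at carbon path, -56.3 kcal/mol, is higher than that on the substituted carbon at oxygen path, -58.3 kcal/mol.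

We also write a second pair of barriers on the board: the barrier in electronic energy above the separated molecules at B3LYP-D3(BJ)/def2-SVP in the gas phase on the substituted carbon at carbon path, 0.4 kcal/mol, and that on the substituted carbon at oxygen path, 1.0 kcal/mol, are about the same.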